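`[CH:3]#[N+:4][CH2-:9].FC(F)C[C:6]#[CH:7]>>FC(F)C[C:6]1=[CH:7][CH2:9][N:4]=[CH:3]1`

`c1ccc([C:3]#[N+:4][CH2-:9])cc1.FC(F)C[C:6]#[CH:7]>>FC(F)C[C:6]1=[CH:7][CH2:9][N:4]=[C:3]1c1ccccc1`

As drawn, from left to right, either reaction is a 1,3-dipolar cycloaddition of a nitrile ylide to an alkyne.

The change between the two structures is a single group: C3 carries a hydrogen atom in the hydrogen member and a phenyl ring in the phenyl member. That position is itself a reacting atom, for C3 gains a new bond in both reactions. One partner is the nitrile ylide, a three-atom chain in which C3 is triply bonded to N4; N4 bears a formal positive charge and the terminal methylene carbon C9 a formal negative charge. The other partner, identical in both members, is a terminal alkyne with C6 triply bonded to C7. C7 bears a hydrogen atom, and C6 bears a two-carbon chain, a methylene group joined to a difluoromethyl group.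

Two bonds form, the same two in both reactions: C3-C6 joins the ylide's C3 end to the substituted alkyne carbon, and C9-C7 joins the ylide's methylene end to the terminal alkyne carbon. The drawing shows no bond breaking. C6-C7, triple in the alkyne, is drawn double in the product, and the triple link between C3 and N4 is drawn double as well. The products carry no formal charges. Each product holds a five-membered ring of four carbons and one nitrogen, with two ring double bonds and one ring methylene group. In both products the difluorinated chain stands on C6, next to C3.

A gap is called only where it is larger than 1.0 kcal/mol; no structure is optimised anew in the solvent model: the geometries are the gas-phase ones; for either member a barrier is the height above the separated molecules; every barrier below is an electronic energy at B3LYP-D3(BJ)/def2-SVP.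

In the gas phase the calculation gives 6.1 kcal/mol for the hydrogen member and 4.7 kcal/mol for the phenyl member: the two lie 1.4 kcal/mol apart, and the phenyl member has the lower barrier.

In a conductor-like polarizable continuum model of acetonitrile, the hydrogen member has a barrier of 8.3 kcal/mol and the phenyl member one of 6.4 kcal/mol, a gap of 1.9 kcal/mol with the phenyl member as the lower.

With the change of medium the hydrogen member's barrier moves by +2.2 kcal/mol and the phenyl member's by +1.7 kcal/mol; the gap between the two, counted as the phenyl member's barrier less the hydrogen member's, changes from -1.4 kcal/mol to -1.9 kcal/mol, by 0.5 kcal/mol.

Over 136 counted pairs, made of 153 reactions of this class, the same change of medium moves a barrier by 1.8 kcal/mol in the median and a pair's gap by 0.5 kcal/mol, sizes without sign; eight of ten gaps move by 0.9 kcal/mol or less; counted over the 99 pairs whose gap is called in the gas phase: the same order in the conductor-like model of acetonitrile in 89, the other order in none, too close to call in 10; this pair is among those counted.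

As for a further pair of this class, take the gap in the gas phase as the estimate of the gap in the conductor-like model of acetonitrile, usually to within 0.9 kcal/mol; a single barrier is another matter: its median move, 1.8 kcal/mol, is at least twice the gap's, 0.5 kcal/mol; these numbers are on the change of medium alone, not on how true the continuum model is.

Worked on this pair: a move of 0.5 kcal/mol, within the allowance of 0.9 kcal/mol; the pair's order holds: the phenyl member has the lower barrier in the gas phase and in the conductor-like model of acetonitrile.

How often such an estimate holds was counted on some computed cases of the class; for further cases it may hold less often.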